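In `CC[C:3]#[N+:1][CH2-:4]`, an ethyl group sits on C3, and N1 joins C3 to C4, a methylene end. N1 carries the formal positive charge and C4 the formal negative charge. In `CCC/[CH:8]=[CH:2]/C`, a propyl group sits on C8 and a methyl group on C2, each of these carbons bears one hydrogen, and the two groups are drawn trans across the C8-C2 double bond. The product as drawn is `CCC[C@@H:8]1[C:3](CC)=[N:1][CH2:4][C@H:2]1C`.

The step drawn here, read from left to right, is a 1,3-dipolar cycloaddition of a nitrile ylide to an alkene.

Which atoms of the two molecules become bonded? C3, the ethyl-bearing end of the ylide, bonds to C8, the propyl-bearing carbon of the alkene. C4, the methylene end, bonds to C2, the methyl-bearing carbon. Two bonds form: C3-C8 and C4-C2.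

What becomes of the double bond of the alkene? C8-C2 drops to a single bond.

What is new in the product? It holds a five-membered ring of four carbons and one nitrogen, and it carries no formal charge. A double bond now joins C3 to N1, and C8 and C2 are stereocentres as drawn.

In this class two molecules meet at the saddle point; its barriers here are measured from the separated molecules, at B3LYP-D3(BJ)/def2-SVP, on that level's own geometries and harmonic frequencies, each gas ideal at 1 atm, 298.15 K. To the electronic barrier are added the changes in zero-point energy and thermal enthalpy and the entropy term, which is minus the temperature times the change in entropy. A correction of +12.9 kcal/mol leads from this step's barrier of 5.8 kcal/mol in electronic energy to 18.7 kcal/mol in free energy. The entropy term alone comes to +12.3 kcal/mol: at the saddle point two molecules move as one unit, and free motion has turned into vibration. Among 250 steps of this class the correction runs from +12.6 kcal/mol to +13.9 kcal/mol in four cases of five, with +13.2 kcal/mol as its median; the step told here lies inside that range. Expect a further step's barrier in free energy to be its electronic barrier plus 13.2 kcal/mol, with a margin of 0.7 kcal/mol, as in at least four of five counted steps of the class. The rule's answer for this step is 19.0 kcal/mol, the calculated barrier 18.7 kcal/mol; they part by 0.3 kcal/mol: inside the margin.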